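`COC(=O)[N+:7](=[O:8])[O-:1].CO[CH:9]=[CH2:4]`

We have two new bonds to make at the whiteboard, O8-C4 and O1-C9. C4-C9 drops to a single bond, and O8-N7 drops to a single bond as well. N7-O1 is drawn single on both sides. The partner is the same in both reactions, `[CH2:4]=[CH:9]OC`, and it brings C4 and C9. One thing differs: the group on N7. In `COC(=O)[N+:7](=[O:8])[O-:1]` that group is methoxycarbonyl, and in `[O:8]=[N+:7]([O-:1])C(F)(F)F` it is trifluoromethyl. The group sits directly on a reacting atom, and O1 and O8, the two oxygens that take up the new bonds, are each bonded to that same N7.

Let us put the open questions on the board. How high is the barrier in each member? How long are O8-C4 and O1-C9 at the transition state? Does the group on N7 touch one new bond, or both alike? Where does the step end?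

Energies are given in electronic energy at ωB97M-V/def2-TZVP//B3LYP-D3(BJ)/def2-SVP in the gas phase, unless something else is named, and a barrier is counted from the separated molecules. Now the swap itself: from the trifluoromethyl member to the methoxycarbonyl member the barrier in electronic energy above the separated molecules at ωB97M-V/def2-TZVP//B3LYP-D3(BJ)/def2-SVP in the gas phase goes down by 2.4 kcal/mol, from 21.7 kcal/mol to 19.3 kcal/mol.

Next we sketch each transition state. In both members the reacting atoms form a ring of five atoms, endo. Take the methoxycarbonyl member: O8-C4 at the transition state of the methoxycarbonyl member, 1.91 Å, is shorter than O1-C9, 2.08 Å. And the trifluoromethyl member: O1-C9 at the transition state of the trifluoromethyl member, 2.06 Å, is longer than O8-C4, 1.94 Å.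

We now set the two members side by side, and we need one convention for that. Bond orders are Wiberg bond orders in the IAO basis, at B3LYP-D3(BJ)/def2-SVP. Comparing the new bonds across the pair, the two members are about the same in the O8-C4 distance, the O1-C9 distance, the share of its change in bond order that O8-C4 has made and the share of its change in bond order that O1-C9 has made, all at the transition state. As for the place of the saddle point along the path, the transition state is central in both members.

Where does the step end? Each product is a five-membered ring in which N7 stands between O1 and O8. The reaction energy in electronic energy between the separate, relaxed molecules of the two sides at ωB97M-V/def2-TZVP//B3LYP-D3(BJ)/def2-SVP in the gas phase for the methoxycarbonyl member, -25.1 kcal/mol, is lower than that for the trifluoromethyl member, -23.5 kcal/mol.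

Our final line on the board is the same pair of barriers from the calculation that supplied the geometries: the barrier in electronic energy above the separated molecules at B3LYP-D3(BJ)/def2-SVP in the gas phase for the methoxycarbonyl member, 12.1 kcal/mol, is lower than that for the trifluoromethyl member, 14.3 kcal/mol.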